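Note to self, groups at the reacting atoms, straight off the drawing: `Clc1ccc(-c2cccc[n:2]2)cc1.C[C:4](=[O:1])[O:9][OH:7]>>Clc1ccc(-c2cccc[n+:2]2[O-:7])cc1.C[C:4]([OH:1])=[O:9]`. As drawn, from left to right, this step is an oxidation of a pyridine at nitrogen to its N-oxide by a peracid.

The pyridine: N2 is the nitrogen of a six-membered ring, and it carries no hydrogen and no formal charge. N2 has two ring carbons as neighbours. One of them bears a hydrogen; the other bears a phenyl ring through a single carbon-carbon bond, with chlorine para to that link on the phenyl ring. The peracid is peracetic acid. C4 bears a methyl group, a double bond to O1 and a single bond to O9. O9 is bonded on to O7, and O7 ends the chain with H7, which makes O7 the outer oxygen of the peroxide link.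

Two bonds form and two break. O7 passes from O9 to N2: O7-O9 breaks and N2-O7 forms. H7 passes from O7 to O1: O7-H7 breaks and H7-O1 forms. In the N-oxide, N2 has a formal plus charge and O7 a formal minus charge, and O7 has N2 as its one bonded partner. The second product is acetic acid. On its carbon, C4-O1 drops to a single bond, which leaves O1 as the hydroxyl oxygen, and O9-C4 rises to a double bond, which leaves O9 as the carbonyl oxygen.

The structures are the gas-phase ones throughout, and a solvent model is laid on them in single-point calculations; each barrier stands above the separated molecules; every barrier here is an electronic energy at B3LYP-D3(BJ)/def2-SVP. This step's barrier stands at 11.8 kcal/mol in the gas phase and at 9.7 kcal/mol in a conductor-like polarizable continuum model of toluene; the shift with the change of medium is -2.1 kcal/mol. Across the 57 steps counted in this class, a median shift of -2.4 kcal/mol is found, and a span of -2.8 kcal/mol to -1.7 kcal/mol for eight of ten; this step is one of the counted; it lies within that span. As for a further step of this class, the class's rule gives that step's barrier in the conductor-like model of toluene as the one in the gas phase less 2.4 kcal/mol; the margin on that is 0.7 kcal/mol, the span's greatest distance from the median; what the margin covers is the shift's spread among the counted steps, not a model's error. On the present step 11.8 kcal/mol less 2.4 kcal/mol comes out at 9.4 kcal/mol, beside 9.7 kcal/mol computed in the conductor-like model of toluene, so that 0.3 kcal/mol lies between the two, inside the margin; without the 2.4 kcal/mol of the rule the gap is 2.1 kcal/mol. With the geometries unchanged, a better level, ωB97M-V/def2-TZVP, gives this step a gas-phase barrier of 23.0 kcal/mol.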